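Both reactions start from the same molecule, `COC(=O)C[C:9]#[N+:2][S-:7]`, in which C9, N2 and S7 form a chain and the ester group hangs on a methylene group at C9. The alkene partner is `[CH2:8]=[CH:4]c1ncco1` in the oxazol-2-yl member and `[CH2:8]=[CH:4]C` in the methyl member. Each alkene has a bare methylene end, C8, and a substituted end, C4. C9-C8 forms at one end and S7-C4 forms at the other. The group that varies sits directly on C4, an atom that gains a bond, and next to C8. In the oxazol-2-yl member, C4 is bonded to the ring carbon that stands between the ring nitrogen and the ring oxygen.

What should this change do to the barrier? The forecaster reasoned that the barrier should fall as the alkene becomes a better acceptor. It thought that the methyl group would offer no conjugation to the forming bond. It expected the oxazol-2-yl ring to conjugate with the vinyl double bond and lower the alkene's unoccupied level. The ring should also delocalize partial charge or spin at C4 as S7 approaches. The forecaster concluded that the oxazol-2-yl member would have the lower barrier. It also guessed how wide the gap would be when a conjugating heteroaryl group replaces an alkyl group on a terminal alkene.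

Energies are given in electronic energy at ωB97M-V/def2-TZVP//B3LYP-D3(BJ)/def2-SVP in the gas phase, unless something else is named, and a barrier is counted from the separated molecules. The blind forecast that the oxazol-2-yl member would have the lower barrier holds: the barrier in electronic energy above the separated molecules at ωB97M-V/def2-TZVP//B3LYP-D3(BJ)/def2-SVP in the gas phase for the methyl member, 9.2 kcal/mol, is higher than that for the oxazol-2-yl member, 5.4 kcal/mol. On the width of the gap, the blind forecast of 3.0 kcal/mol for the gap by which the oxazol-2-yl member would lie below the other, both barriers taken in electronic energy above the separated molecules at ωB97M-V/def2-TZVP//B3LYP-D3(BJ)/def2-SVP in the gas phase, came out 0.8 kcal/mol too small, which counts as a hit. In the calculation, the barrier in electronic energy above the separated molecules at ωB97M-V/def2-TZVP//B3LYP-D3(BJ)/def2-SVP in the gas phase of the oxazol-2-yl member lies 3.8 kcal/mol below that of the methyl member.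

What do the two transition states look like? By bond order is meant the Wiberg bond order in the IAO basis, by charge the IAO charge, at B3LYP-D3(BJ)/def2-SVP. The question goes to the carbon that carries the group. S7-C4 at the transition state of the methyl member, 2.86 Å, is shorter than that bond at the transition state of the oxazol-2-yl member, 2.91 Å. At the methylene end, the methyl member has a C9-C8 distance of 2.22 Å at the transition state of the methyl member, and the oxazol-2-yl member has a C9-C8 distance of 2.19 Å at the transition state of the oxazol-2-yl member. As for the place on the path, the transition state is early in both members.

How is charge spread over the four reacting atoms? C4 carries the group, and there the charge on C4 at the transition state of the oxazol-2-yl member, -0.15 e, is more negative than that at the transition state of the methyl member, -0.10 e. At its neighbour, the methylene end, the charge on C8 at the transition state of the oxazol-2-yl member, -0.29 e, is more positive than that at the transition state of the methyl member, -0.32 e. On the sulfur end of the other molecule, the charge on S7 at the transition state of the oxazol-2-yl member, 0.01 e, is more positive than that at the transition state of the methyl member, -0.03 e. At the carbon end of that molecule, the charge on C9 at the transition state of the methyl member, 0.12 e, and that at the transition state of the oxazol-2-yl member, 0.12 e, are about the same.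

Where does the step end? Both members close a ring, giving `COC(=O)CC1=NS[C@H](c2ncco2)C1` and `COC(=O)CC1=NS[C@H](C)C1`. The calculation finds that the reaction energy in electronic energy between the separate, relaxed molecules of the two sides at ωB97M-V/def2-TZVP//B3LYP-D3(BJ)/def2-SVP in the gas phase for the oxazol-2-yl member, -53.6 kcal/mol, is higher than that for the methyl member, -55.9 kcal/mol.

One question remains: how do the two barriers look at the level used for the geometries? Here the computed values are these: the barrier in electronic energy above the separated molecules at B3LYP-D3(BJ)/def2-SVP in the gas phase for the oxazol-2-yl member, -1.5 kcal/mol, is lower than that for the methyl member, 4.7 kcal/mol.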